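`FC(F)(F)[C:1]#[N+:3][O-:8].CS[CH:4]=[CH2:9]>>CS[C@@H:4]1[O:8][N:3]=[C:1](C(F)(F)F)[CH2:9]1`

`CC[C:1]#[N+:3][O-:8].CS[CH:4]=[CH2:9]>>CC[C:1]1=[N:3][O:8][C@@H:4](SC)[CH2:9]1`

As drawn, from left to right, either reaction is a 1,3-dipolar cycloaddition of a nitrile oxide to an alkene.

Both the trifluoromethyl member and the ethyl member use one alkene, methyl vinyl sulfide, whose double bond joins C4 to the terminal methylene carbon C9; C4 also carries the methylsulfanyl group. Both also share the reacting chain of the nitrile oxide: C1 is triply bonded to N3, which bears a formal positive charge, and N3 is singly bonded to O8, which bears a formal negative charge. Two bonds form in each reaction: C1-C9 and O8-C4. No bond breaks outright. C9-C4 drops to a single bond, and C1-N3 is drawn as a double bond in the product. The one group that is changed stands on C1, an atom that gains a bond: the trifluoromethyl member has a trifluoromethyl group there, the ethyl member an ethyl group. The formal charges on N3 and O8 are gone in each product. Each product is a dihydroisoxazole, a five-membered ring of O8, N3, C1, C9 and C4, with the changed group on C1, the methylsulfanyl group on C4 and a ring methylene at C9.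

The barriers are told in electronic energy, all of them at B3LYP-D3(BJ)/def2-SVP; both media are asked on one set of geometries, optimised in the gas phase; at 1.0 kcal/mol or less a gap counts as too close to call; a barrier means, for both members, the height above the separated molecules. For the trifluoromethyl member the barrier in the gas phase is 2.2 kcal/mol, for the ethyl member it is 5.9 kcal/mol; the trifluoromethyl member's is the lower by 3.7 kcal/mol. The trifluoromethyl member comes to a barrier of 3.5 kcal/mol in a conductor-like polarizable continuum model of acetonitrile, the ethyl member to one of 8.2 kcal/mol: the trifluoromethyl member has the lower one, by 4.7 kcal/mol. Going from the gas phase to the conductor-like model of acetonitrile, the barrier of the trifluoromethyl member moves by +1.3 kcal/mol, that of the ethyl member by +2.3 kcal/mol; with its sign, as the ethyl member's barrier less the trifluoromethyl member's, the gap reads +3.7 kcal/mol and then +4.7 kcal/mol: a move of 1.0 kcal/mol. For the 781 pairs counted in this class, which 884 reactions make up, a single barrier moves by a median of 1.6 kcal/mol, the gap of a pair by a median of 0.3 kcal/mol, signs left aside; eight of ten gaps keep within 0.7 kcal/mol; the order that is called in the gas phase, in 445 pairs, stands in the conductor-like model of acetonitrile in 388, is turned round in 1 and is too close to call in 56; this pair is one of those counted. Turning to a further pair of the class, the estimate of the gap in the conductor-like model of acetonitrile is the gap in the gas phase, to within 0.7 kcal/mol in eight cases of ten; a single barrier is another matter: its median move, 1.6 kcal/mol, is at least twice the gap's, 0.3 kcal/mol; none of these numbers says how accurate the continuum model is. For this pair the gap's move is 1.0 kcal/mol: beyond the 0.7 kcal/mol of eight in ten; the trifluoromethyl member has the lower barrier in the gas phase and in the conductor-like model of acetonitrile alike: the order holds.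

How often such an estimate holds was counted on some computed cases of the class; for further cases it may hold less often.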